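`Brc1ccc([C:5]2=[CH:3][CH2:8][CH2:4]2)cc1>>Brc1ccc([C:5]([CH:3]=[CH2:8])=[CH2:4])cc1`

`O=C(C(F)(F)F)[C:5]1=[CH:3][CH2:8][CH2:4]1>>O=C(C(F)(F)F)[C:5]([CH:3]=[CH2:8])=[CH2:4]`

Taken from left to right as drawn, the one reaction is an electrocyclic ring opening of a cyclobutene and so is the other.

The 4-bromophenyl member and the trifluoroacetyl member share one core: on the left-hand side of each stands a four-membered carbon ring of C5, C3, C8 and C4, with its double bond between C5 and C3. On the right-hand side of each stands an open chain of those four carbons, running C8, C3, C5, C4, with C8 and C4 as methylene ends. C8-C4 breaks, so the ring is gone. C8-C3 rises to a double bond, and so does C5-C4. C3-C5 drops to a single bond.

The one group that is changed is the group on C5. In the 4-bromophenyl member it is a benzene ring joined to C5 through one ring carbon, with the bromine in the para position, further off from the atoms whose bonds change. In the trifluoroacetyl member it is a carbonyl carbon joined to C5, and that carbon bears the oxygen and a trifluoromethyl group, both further off. On each side of both reactions the group sits directly on C5, itself an atom whose bonds change.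

Two reaction energies within 1.0 kcal/mol of each other are too close to call; otherwise the more negative one is named as the lower; the four reaction energies are computed at B3LYP-D3(BJ)/def2-SVP for the gas phase; a reaction energy is, for both members, the difference between the reactant and the product, each at its lowest located minimum, left-hand side subtracted from right-hand side; neither kind of energy has structures of its own: structures and harmonic frequencies are those of B3LYP-D3(BJ)/def2-SVP; zero-point correction means adding, for each molecule, the energy that its harmonic vibrations keep at absolute zero.

The reaction energies in electronic energy are -5.9 kcal/mol (the 4-bromophenyl member) and -4.3 kcal/mol (the trifluoroacetyl member): a difference of 1.6 kcal/mol, and the 4-bromophenyl member lies lower.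

Taken in the zero-point-corrected energy, the reaction energy is -6.6 kcal/mol in the 4-bromophenyl member's case and -5.0 kcal/mol in the trifluoroacetyl member's: the 4-bromophenyl member is lower in reaction energy by 1.6 kcal/mol.

The trifluoroacetyl member's reaction energy less the 4-bromophenyl member's equals the energy of an exchange on paper, in which the trifluoroacetyl member's reaction runs forwards and the 4-bromophenyl member's backwards.

The 4-bromophenyl member's reaction energy shifts by -0.7 kcal/mol between electronic energy and the zero-point-corrected energy; the trifluoroacetyl member's shifts by -0.7 kcal/mol; the difference is +1.6 kcal/mol both times: unchanged to the tenth.

In this class, where 177 pairs of 120 reactions are counted, a reaction energy shifts by 0.8 kcal/mol in the median, a difference by 0.2 kcal/mol (sizes only); eight in ten differences change by 0.3 kcal/mol at most; 114 pairs can be ranked in electronic energy, and in the zero-point-corrected energy the ranking is unchanged in 111, reversed in none and lost, as too close, in 3; this pair is part of that count.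

On a further pair from this class, no correction is applied: the difference in electronic energy is taken over in the zero-point-corrected energy, and eight times out of ten that misses by 0.3 kcal/mol or less; the lower member stays the lower in 111 of 114 pairs that can be ranked; single reaction energies are shifted at least twice as much, 0.8 kcal/mol against 0.2 kcal/mol in the median; whether the harmonic treatment is right in itself, these counts do not say.

The rule holds exactly here: the difference is the same to the tenth at both settings; the ranking is the same both times: the 4-bromophenyl member lies lower in electronic energy and in the zero-point-corrected energy.

How often such an estimate holds was counted on some computed cases of the class; for further cases it may hold less often.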